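Start with me at the reactant end of the path, where every bond stands as drawn: `C[CH:2]=[N+:7]=[N-:6].Clc1ccccc1C[C:1]#[CH:8]>>C[C@@H:2]1[N:7]=[N:6][CH:8]=[C:1]1Cc1ccccc1Cl`. Take the molecule on the left of the arrow first. You see C2 carrying a methyl group and a hydrogen, and joined by a double bond to N7. N7 bears the formal positive charge and is joined by a double bond to the terminal atom N6, which bears the formal negative charge. Now look at the second molecule. C1 and C8 share a triple bond. C8 carries a hydrogen, and C1 carries a methylene group, which leads to a benzene ring with a chlorine on the neighbouring ring carbon.

The step drawn here, read from left to right, is a 1,3-dipolar cycloaddition of a diazo compound to an alkyne.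

Read the right-hand side next. The product holds a new ring of five atoms. Going round it, you meet C2, N7, N6, C8 and C1. C2, N7 and N6 come from the first molecule, and C1 and C8 from the second. C2 keeps its methyl group, C1 its methylene group with the chlorinated benzene ring, and C8 its hydrogen. The formal charges on N7 and N6 are gone as drawn. Two bonds form, C2-C1 and N6-C8. C2-N7 drops to a single bond, and C1-C8 drops to a double bond.

The path has a single stage. You need two conventions for what comes next. Energies are given in electronic energy at B3LYP-D3(BJ)/def2-SVP in the gas phase and a barrier is counted from the complex of the two partners, unless something else is named. Also, by bond order is meant the Wiberg bond order in the IAO basis, by charge the IAO charge.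

Take C2 and C1, and with them N6 and C8: how far apart do they stand on the way to the top? The point at 25% of the stretch of the path in which the bonds change has an electronic energy at B3LYP-D3(BJ)/def2-SVP in the gas phase of 16.3 kcal/mol above the complex of the two partners, with 2.36 Å for C2-C1 (bond order 0.21), 2.38 Å for N6-C8 (0.19).

Where does the transition state lie? The transition state comes at 32% of the stretch of the path in which the bonds change. How far have the two forming bonds come there, in bond order? At the transition state the two forming bonds stand, on average, at 27% of their change in bond order; under 40% counts as early and over 60% as late, so it is early; the per cent of the stretch measures something else, the place on the way. And how high is that transition state? The calculation finds a barrier of 17.1 kcal/mol above the complex of the two partners, in electronic energy at B3LYP-D3(BJ)/def2-SVP in the gas phase. Right beside it stands a barrier of 19.3 kcal/mol above the complex of the two partners, in electronic energy at ωB97M-V/def2-TZVP//B3LYP-D3(BJ)/def2-SVP in the gas phase.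

Beyond the top, what lengths do C2-C1 and N6-C8 reach? The point at 52% of the stretch of the path in which the bonds change has an electronic energy at B3LYP-D3(BJ)/def2-SVP in the gas phase of 9.2 kcal/mol above the complex of the two partners, with 2.01 Å for C2-C1 (bond order 0.61), 2.11 Å for N6-C8 (0.53). The point at 52% of that stretch is not the path's end: its energy stands 59.5 kcal/mol above the minimum at the product end of the path. For the step as a whole, the calculation gives a reaction energy that comes to -50.3 kcal/mol between the minima at the two ends of the path, in electronic energy at B3LYP-D3(BJ)/def2-SVP in the gas phase.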